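`N[O:5][CH3:8].C[C:3](C)=[CH:7]O`

The bonds to make and break lie among C3, C7, O5 and C8 of this reaction: `N[O:5][CH3:8].C[C:3](C)=[CH:7]O>>C[C:3](C)([C@@H:7](O)[O:5]N)[CH3:8]`. The steps of one class all share one pattern of changing bonds between the same elements; in this step a carbon-carbon bond forms, a carbon-oxygen bond forms, a carbon-oxygen bond breaks and a carbon-carbon double bond becomes a single bond; the members are steps that start from two molecules, taken from a public data set and computed anew. For the class it counts which bonds change and which of them share an atom, nothing else in the molecules; no member has more than 10 non-hydrogen atoms.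

C8-C3 forms, joining a methyl carbon to the alkene carbon that holds two methyl groups; O5-C7 forms, joining an oxygen to the alkene carbon that holds a hydroxyl group; C8-O5 breaks, and C3-C7 drops to a single bond. One molecule, `[CH3:8][O:5]N`, is methoxyamine, a chain of three heavy atoms: methyl carbon C8 on oxygen O5, with O5 bonded on its other side to the nitrogen of an amino group. The other, `C[C:3](C)=[CH:7]O`, is an enol. Its double bond runs between C3 and C7; C3 carries two methyl groups, and C7 carries one hydrogen and a hydroxyl group. Neither molecule holds a ring or a formal charge. At the saddle point the reacting atoms form a ring of four atoms: C3, C7, O5 and C8. The product, `C[C:3](C)([CH3:8])[C@@H:7](O)[O:5]N`, has a new tert-butyl group, with C8 as the third methyl on C3. C7 now bears C3, a hydrogen, the hydroxyl group and O5 with its amino group, and the drawing gives C7 one defined configuration.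

Gas phase, electronic energies, barriers from the separated molecules; the geometries come from B3LYP-D3(BJ)/def2-SVP. At M06-2X/def2-TZVP this step's barrier is 75.9 kcal/mol, at ωB97M-V/def2-TZVP 73.4 kcal/mol: a move by -2.5 kcal/mol. That move has a median of -2.8 kcal/mol in its class (179 steps computed alike) and runs from -4.1 kcal/mol to -1.7 kcal/mol in eight of ten: this step lies inside that span. An estimate for a next step of the class computed alike: its barrier at M06-2X/def2-TZVP and the class's median on top, 1.3 kcal/mol either way, for the barrier at ωB97M-V/def2-TZVP; eight of ten or more of the counted steps bear that out. Taken as it is, this step's barrier at M06-2X/def2-TZVP misses the one at ωB97M-V/def2-TZVP by 2.5 kcal/mol; the sum with the median, 73.1 kcal/mol, is 0.3 kcal/mol off, within the allowance. This step belongs to the 179 steps counted.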